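`N#CC[C@H:2]1[CH:6]=[CH:8][CH2:1][O:3][C:5]1=O`

On C2 of `N#CC[C@H:2]1[CH:6]=[CH:8][CH2:1][O:3][C:5]1=O` sits a cyanomethyl group, and C2 is bonded to the carbonyl carbon C5 and to the alkene carbon C6. C5 carries the ring oxygen O3, O3 is bonded to the methylene carbon C1, and C1 is joined to C8, the other end of the ring double bond. The ring has six atoms.

What happens to this ring? C2-C5 and C1-O3 break. C2-C6 and C8-C1 rise to double bonds, C6-C8 drops to a single bond, and O3-C5 rises to a double bond. The products are `C=C/C=C\CC#N` and `O=C=O`.

What should the barrier depend on? From the structures one would expect a concerted cycloreversion, with six electrons moving around a cyclic array in an allowed fragmentation. The forecaster judged the cyanomethyl group a spectator that should neither lower nor raise the barrier much. The forecaster reasoned that the ring carried no donor that would ease the cleavage of C2-C5.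

And the balance of the reaction? The forecaster reasoned that carbon dioxide and the conjugated diene would repay the two broken sigma bonds. It expected the balance to be downhill.

How high is the barrier, then? Unless something else is named, an energy here is an electronic energy at ωB97M-V/def2-TZVP on geometries from B3LYP-D3(BJ)/def2-SVP in the gas phase, and a barrier is counted from the reactant at its lowest located minimum. The calculation arrives at a 52.3 kcal/mol barrier in electronic energy above the reactant at its lowest located minimum at ωB97M-V/def2-TZVP//B3LYP-D3(BJ)/def2-SVP in the gas phase. The blind forecast of 33.0 kcal/mol for the barrier in electronic energy above the reactant at its lowest located minimum at ωB97M-V/def2-TZVP//B3LYP-D3(BJ)/def2-SVP in the gas phase lies 19.3 kcal/mol under the calculated value.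

What does the same saddle point come to in other kinds of energy? Next in line stands a 49.6 kcal/mol barrier in electronic energy with zero-point energy above the reactant at its lowest located minimum at ωB97M-V/def2-TZVP//B3LYP-D3(BJ)/def2-SVP in the gas phase. Then comes a 49.9 kcal/mol barrier in enthalpy above the reactant at its lowest located minimum at ωB97M-V/def2-TZVP//B3LYP-D3(BJ)/def2-SVP in the gas phase. Free energy brings a 48.8 kcal/mol barrier in free energy (harmonic, 1 atm) above the reactant at its lowest located minimum at ωB97M-V/def2-TZVP//B3LYP-D3(BJ)/def2-SVP in the gas phase.

The treatment of low modes after Grimme places each vibration's entropy between that of a harmonic oscillator and that of a free rotor, the softer the vibration the closer to the rotor, and it leaves zero-point energy and enthalpy harmonic. This treatment yields a 49.1 kcal/mol barrier in free energy (low modes after Grimme, 1 atm) above the reactant at its lowest located minimum at ωB97M-V/def2-TZVP//B3LYP-D3(BJ)/def2-SVP in the gas phase.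

The standard state is the last thing to vary. The harmonic count then comes to a 48.8 kcal/mol barrier in free energy (harmonic, 1 M) above the reactant at its lowest located minimum at ωB97M-V/def2-TZVP//B3LYP-D3(BJ)/def2-SVP in the gas phase. Beside it stands a 49.1 kcal/mol barrier in free energy (low modes after Grimme, 1 M) above the reactant at its lowest located minimum at ωB97M-V/def2-TZVP//B3LYP-D3(BJ)/def2-SVP in the gas phase.

Where does the count start? The minimum at the reactant end of the path is a starting point of its own, and from it the calculation counts a 52.4 kcal/mol barrier in electronic energy above the minimum at the reactant end of the path at ωB97M-V/def2-TZVP//B3LYP-D3(BJ)/def2-SVP in the gas phase.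

What separates the two sides of the step? For the whole step there is a reaction energy in electronic energy between the separate, relaxed molecules of the two sides at ωB97M-V/def2-TZVP//B3LYP-D3(BJ)/def2-SVP in the gas phase that comes to 2.0 kcal/mol. The blind forecast of -12.0 kcal/mol for the reaction energy in electronic energy between the separate, relaxed molecules of the two sides at ωB97M-V/def2-TZVP//B3LYP-D3(BJ)/def2-SVP in the gas phase lies 14.0 kcal/mol under the calculated value.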